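The question is which atoms and bonds change in the step `[BH3-:9][NH3+:7].C[C:4](C)=[N:6]c1cccc(F)c1>>[BH2:9][NH2:7].C[CH:4](C)[NH:6]c1cccc(F)c1`, and what this step says for a further one of its kind.

C4 of the imine carries two methyl groups and is doubly bonded to N6, and N6 carries a phenyl ring with a fluorine meta to the nitrogen. In the amine borane, B9 carries H9 and two other hydrogens and has a formal negative charge; N7, bonded to B9, carries H7 and two other hydrogens and has a formal positive charge. The step drawn here, read from left to right, is a transfer of two hydrogens from an amine borane to an imine.

Two neutral molecules stand on the product side. One is the aminoborane `[BH2:9][NH2:7]`, where B9 and N7 each carry two hydrogens and neither atom has a formal charge. The other is the amine `C[CH:4](C)[NH:6]c1cccc(F)c1`. Two bonds are new: H9-C4 forms and H7-N6 forms. Two are gone: B9-H9 breaks and H7-N7 breaks. C4-N6 drops to a single bond. C4 now carries the former H9, N6 and the two methyl groups. N6 now carries the former H7, C4 and the fluorinated ring.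

Electronic energies in the gas phase are used throughout; one set of geometries, optimised at B3LYP-D3(BJ)/def2-SVP, serves both levels; reaction energies are differences between the separate, relaxed molecules of the two sides. At M06-2X/def2-TZVP this step's reaction energy is -30.4 kcal/mol; at ωB97M-V/def2-TZVP it is -28.9 kcal/mol: the reaction energy shifts by +1.5 kcal/mol. Within the class, over 127 counted steps, the median shift is +1.2 kcal/mol and eight of ten fall between +0.8 kcal/mol and +1.6 kcal/mol; this step, one of those counted, lies inside that span. For a further step of this class, add 1.2 kcal/mol to its reaction energy at M06-2X/def2-TZVP to estimate the one at ωB97M-V/def2-TZVP, give or take 0.4 kcal/mol (how far that span reaches from its median); what the margin covers is the shift's spread among the counted steps, not the error of either level. Worked on this step, -30.4 kcal/mol plus 1.2 kcal/mol makes -29.2 kcal/mol, where ωB97M-V/def2-TZVP gives -28.9 kcal/mol, a gap of 0.3 kcal/mol, inside the margin.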